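`C[N+:6](C)([O-:9])[CH2:8]/[CH:3]=[CH:2]/c1cc(F)cc(F)c1`

This case starts from a tertiary amine oxide. The cationic nitrogen N6 carries two methyl groups, the formally anionic oxygen O9 and the methylene carbon C8. C8 is joined to C3, C3 is doubly bonded to C2, and C2 bears a phenyl ring with two fluorine atoms, each meta to the point of attachment. As drawn, C8 and this ring stand trans across the double bond. The fluorine atoms sit on ring carbons that take part in none of the bond changes. The reaction is `C[N+:6](C)([O-:9])[CH2:8]/[CH:3]=[CH:2]/c1cc(F)cc(F)c1>>C[N:6](C)[O:9][C@H:2](c1cc(F)cc(F)c1)[CH:3]=[CH2:8]`.

Reading the two sides against each other, O9 and C2 are the two ends of a chain that runs through N6 and C8 to C3. In the product, those two ends are joined: C2-O9 forms. The chain is cut at the other side of the nitrogen, where C8-N6 breaks. The carbon skeleton of the three-carbon unit stays whole, while its double bond has moved along it: C3-C8 rises to a double bond and C2-C3 drops to a single bond. C8, a methylene carbon attached to nitrogen on the left, is the terminal carbon of a vinyl group on the right. C2 now bears hydrogen, the ring, O9 and that vinyl group, and it is drawn as a stereocentre with one configuration. The nitrogen-oxygen bond survives, with both methyl groups still on N6, and the formal charges of the reactant are gone from the product, which is a neutral hydroxylamine ether. The aryl ring passes through unchanged.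

The drawn structures settle which bonds change, and they leave open the height of the saddle point between the two sides. How high is it?

Energies are electronic, at B3LYP-D3(BJ)/def2-SVP; the barrier is counted from the minimum at the reactant end of the path; each number in a solvent rests on single points at the gas-phase geometries and is set against the gas phase; 0.5 kcal/mol or less counts as about the same. For this rearrangement the calculation gives a barrier of 9.1 kcal/mol in the gas phase. For acetonitrile, the conductor-like model raises the barrier by 4.5 kcal/mol; SMD raises it by 3.6 kcal/mol. For toluene, the conductor-like model raises the barrier by 2.4 kcal/mol; SMD raises it by 1.8 kcal/mol. In the conductor-like model the barrier comes out 2.1 kcal/mol higher in acetonitrile than in toluene. The charges are IAO charges. The labelled atoms are, as drawn, N6, O9, C8, C3 and C2, and at them C2-O9 forms, C8-N6 breaks, C3-C8 rises to a double bond and C2-C3 drops to a single bond. The labelled atoms bear 0.33 e less charge, whatever its sign, at the transition state than at the reactant end of the path. Of every 100 steps computed alike whose labelled atoms bear over 0.10 e less charge, signs aside, at the transition state, acetonitrile in the conductor-like model lowers the barrier in 31, leaves it about the same in 35 and raises it in 34: this step is one of the 34 with the higher barrier; in SMD acetonitrile raises this step's barrier. On the same geometries the more reliable ωB97M-V/def2-TZVP gives this step a gas-phase barrier of 20.2 kcal/mol.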